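The question is which bonds this step changes and what barrier it has. Read off the structures of `[H]/N=[C:4](/C)[NH:6][CH:8]=[O:5]>>[H]/N=[C:4](/C)[O:5]/[CH:8]=[N:6]/[H]`, C4 carries a methyl group and a doubly bonded nitrogen with one hydrogen, and N6, with one hydrogen of its own, joins C4 to C8. C8 and O5 make up a formyl group, whose carbon holds one hydrogen. Sorted by what happens to the bonds, this step stands with steps that start from one molecule, from two public data sets, recomputed at one level, in which likewise a carbon-oxygen bond forms, a carbon-nitrogen bond breaks, a carbon-nitrogen single bond becomes a double bond and a carbon-oxygen double bond becomes a single bond. In the steps of one class the same bonds change and the same ones share an atom; the members have at most 10 non-hydrogen atoms.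

The reactant is one open-chain molecule, and N6 is the link in that chain between the carbon C4 and the formyl carbon C8. O5 is bonded to C8 alone as drawn, and C4 is the carbon that it must reach for the new bond. C4-O5 forms and N6-C4 breaks. At C8, the bond N6-C8 rises to a double bond and C8-O5 drops to a single bond. At the saddle point, the reacting atoms C4, O5, C8 and N6 form a ring of four atoms. The product is an open chain in which O5 links C4 to C8, and N6, bonded to C8 as its one carbon, now ends the chain as an imino nitrogen.

Both barriers count from the minimum at the reactant end of the path, at B3LYP-D3(BJ)/def2-SVP in the gas phase, with geometries and harmonic frequencies of that level; in this class one molecule passes through the saddle point. To the electronic barrier is added the change in zero-point energy, the energy that a molecule's vibrations keep even at absolute zero. This step's barrier: 50.3 kcal/mol in electronic energy, 47.8 kcal/mol with zero-point energy; the correction is -2.5 kcal/mol. Counted over 111 of the class's steps, the correction has a median of -2.5 kcal/mol; the middle four fifths reach from -2.8 kcal/mol to -1.6 kcal/mol; the step told here lies inside that range. On a further step of the class take 2.5 kcal/mol off the electronic barrier and keep a margin of 0.9 kcal/mol: that held in at least four of five counted steps. For this step the median correction gives 47.8 kcal/mol, the computed barrier 47.8 kcal/mol: a gap of 0.0 kcal/mol, inside the margin.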